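`CC[O:4][C:2]CC(F)(F)F.CC[SiH3:1]`

A: Which bonds change when these two molecules react, and what does the path between them look like?

B: Start with the bonds: C2-Si1 forms, C2-H1 forms and Si1-H1 breaks. Drawn out, the reaction is `CC[O:4][C:2]CC(F)(F)F.CC[SiH3:1]>>CC[O:4][C@H:2](CC(F)(F)F)[SiH2:1]CC`. Now count neighbours, atom by atom. On the left of the arrow, C2 holds two neighbours, O4 and the methylene carbon of the chain that ends in the trifluoromethyl group. Si1 holds its ethyl group and three hydrogens, and H1 is one of those three. On the right of the arrow, C2 holds four neighbours: O4, that same methylene carbon, Si1 and the former H1. These are four different groups. Si1 now holds its ethyl group, two hydrogens and C2. So H1 moves from Si1 to C2, and Si1 ends up bound to that same carbon. The two ethyl groups and the trifluoromethyl group stand unchanged on both sides of the arrow.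

As drawn, from left to right, this step is an insertion of a singlet carbene into the Si-H bond of a hydrosilane.

Two conventions apply from here on. Unless something else is named, an energy here is an electronic energy at B3LYP-D3(BJ)/def2-SVP in the gas phase and a barrier is counted from the complex of the two partners. By bond order is meant the Wiberg bond order in the IAO basis, by charge the IAO charge.

Now to the path, starting from the reactant end. The atoms to watch are C2, Si1 and H1. Once 23% of the stretch of the path in which the bonds change lies behind, the electronic energy at B3LYP-D3(BJ)/def2-SVP in the gas phase has come to 2.5 kcal/mol above the complex of the two partners; C2-Si1 measures 2.60 Å (bond order 0.18), C2-H1 measures 2.27 Å (0.07), Si1-H1 measures 1.51 Å (0.87).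

Where does the transition state lie? The transition state comes at 50% of the stretch of the path in which the bonds change.

How high does that transition state stand? The calculation finds a barrier of 3.3 kcal/mol above the complex of the two partners, in electronic energy at B3LYP-D3(BJ)/def2-SVP in the gas phase. Beside it stands a barrier of 4.6 kcal/mol above the complex of the two partners, in electronic energy at ωB97M-V/def2-TZVP//B3LYP-D3(BJ)/def2-SVP in the gas phase.

How far have the three changing bonds come at the transition state? At the transition state the three forming and breaking bonds stand, on average, at 24% of their change in bond order; under 40% counts as early and over 60% as late, so it is early; the per cent of the stretch measures something else, the place on the way. The path has a single stage.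

Now go on along the path, beyond the transition state. The atom to watch there is H1, which has Si1 as its partner on the left of the arrow and C2 on the right. Once 98% of the stretch of the path in which the bonds change lies behind, the electronic energy at B3LYP-D3(BJ)/def2-SVP in the gas phase has come to 33.8 kcal/mol below the complex of the two partners; C2-Si1 measures 1.99 Å (bond order 0.81), C2-H1 measures 1.14 Å (0.88), Si1-H1 measures 2.03 Å (0.05).

The point at 98% of that stretch is not the path's end: its energy stands 35.9 kcal/mol above the minimum at the product end of the path. For the step as a whole, the calculation gives a reaction energy that comes to -69.7 kcal/mol between the minima at the two ends of the path, in electronic energy at B3LYP-D3(BJ)/def2-SVP in the gas phase.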